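Looking at this as someone who makes molecules, I start with the groups on the reacting atoms in `[H]/N=[C:3](/[O:2][CH:5](C)C)[NH:1]O>>C[CH:5](C)[NH:1]O.N=[C:3]=[O:2]`: an isopropyl group sits on O2, a hydroxyl group sits on N1, and C3 lies between them, with a double bond to a nitrogen that bears one hydrogen. A class here gathers steps in which the same bonds change; in this step a carbon-nitrogen bond forms, a carbon-nitrogen bond breaks, a carbon-oxygen bond breaks and a carbon-oxygen single bond becomes a double bond; its fellow members are steps that start from one molecule, from two public data sets, recomputed here. The class takes in which changing bonds share an atom and leaves out all else in a structure; in size the members go up to 10 non-hydrogen atoms. The reactant is one open-chain molecule, and C3 carries three heteroatoms: O2, N1 and the doubly bonded nitrogen. C5 is the isopropyl carbon, with two methyl groups and one hydrogen on it, and it is joined to O2. N1 bears one hydrogen and the hydroxyl oxygen, and it is joined to C3. Two bonds break, C5-O2 and N1-C3, and one forms, C5-N1, in the same step, and C3-O2 rises to a double bond. At the saddle point the reacting atoms C5, O2, C3 and N1 form a ring of four atoms. One molecule becomes two. In the hydroxylamine `C[CH:5](C)[NH:1]O`, the new C5-N1 bond gives N1 the isopropyl group. In isocyanic acid, `N=[C:3]=[O:2]`, C3 bears two double bonds, one to O2 and one to nitrogen. On geometries from B3LYP-D3(BJ)/def2-SVP throughout: electronic energies in the gas phase, with barriers from the minimum at the reactant end of the path. Between B3LYP-D3(BJ)/def2-SVP and ωB97M-V/def2-TZVP this step's barrier moves by +5.2 kcal/mol: from 64.7 kcal/mol to 69.9 kcal/mol. The 128 steps of its class computed alike show +1.0 kcal/mol in the median for that change, eight of ten between -1.4 kcal/mol and +4.9 kcal/mol: this step lies over the upper end of that span. Here the allowance outweighs the class's median move, +1.0 kcal/mol; what carries over to a next step computed alike is the barrier at B3LYP-D3(BJ)/def2-SVP plus the class's median, with an allowance of 3.9 kcal/mol, as an estimate of the barrier at ωB97M-V/def2-TZVP: of the steps counted, eight of ten or more bear that out. Taken as it is, this step's barrier at B3LYP-D3(BJ)/def2-SVP misses the one at ωB97M-V/def2-TZVP by 5.2 kcal/mol; with the median added it reads 65.7 kcal/mol and misses by 4.2 kcal/mol: outside the allowance. The 128 steps counted include this step.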